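`FC(F)(F)c1ccc([N:7]=[N+:1]=[N-:8])cc1.COC(=O)[CH:5]=[CH2:4]`

What has to be made here, and what has to give way? N7-C5 forms and N8-C4 forms. Nothing is cut outright; the remaining changes are changes of bond order within the two partners.

The partners are the azide `FC(F)(F)c1ccc([N:7]=[N+:1]=[N-:8])cc1` and the acrylate `COC(=O)[CH:5]=[CH2:4]`. In the azide, N7 carries the ring with the trifluoromethyl group, N1 is the middle nitrogen with the formal positive charge, and N8 is the terminal nitrogen with the formal negative charge. In the acrylate, C5 bears the ester group and C4 is the methylene end. The product is `COC(=O)[C@@H:5]1[N:7](c2ccc(C(F)(F)F)cc2)[N:1]=[N:8][CH2:4]1`, a ring of five members as drawn. In it C5-C4 drops to a single bond, and N7-N1 drops to a single bond as well.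

At the saddle point the reacting atoms N7, N1, N8, C4 and C5 form a ring of five atoms, and the acrylate is s-cis.

A drawing tells nothing about heights or timing, and several things have to be known. How high is the climb? Where on the path does the transition state lie? Does the path run through in one go? At which point does each new bond reach the midpoint of its change?

Before any number is trusted, its meaning has to be fixed. For the energies, the level is B3LYP-D3(BJ)/def2-SVP in the gas phase and the energies are given in electronic energy, unless something else is named; a barrier is counted from the complex of the two partners. For the bonds, by bond order is meant the Wiberg bond order in the IAO basis, by charge the IAO charge.

Now to the path, taken from the reactant end. The thing to look at is the pair of gaps between nitrogen and carbon, and what the energy is while they stand open. In the calculation, at 26% of the stretch of the path in which the bonds change the electronic energy at B3LYP-D3(BJ)/def2-SVP in the gas phase is 15.2 kcal/mol above the complex of the two partners, with N7-C5 at 2.37 Å (bond order 0.14), N8-C4 at 2.22 Å (0.22).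

Where, then, is the top? According to the computed path, the transition state lies at 45% of the stretch of the path in which the bonds change. How is that position to be judged against the bond changes themselves? Judged by how far the bond changes have come, the transition state is early.

What is the height there? The path's own summit is a barrier in electronic energy above the complex of the two partners at B3LYP-D3(BJ)/def2-SVP in the gas phase that comes to 18.4 kcal/mol. One functional alone is thin evidence, and a sceptic asks for a second opinion on the same geometry; the single-point energy gives a barrier in electronic energy above the complex of the two partners at ωB97M-V/def2-TZVP//B3LYP-D3(BJ)/def2-SVP in the gas phase that comes to 23.1 kcal/mol.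

Next comes the question of timing for each new bond, taken one at a time. For the bond to the carbon that bears the ester group, N7-C5 reaches half of its change at 62% of the stretch of the path in which the bonds change. For the bond to the methylene end, N8-C4 reaches half of its change at 48% of that stretch.

Is there any resting place between the two ends, an intermediate that a drawing with curved arrows leaves open? On that point, the path runs in one stage.

What remains is the product end. The things to check there are whether the two gaps have reached the lengths of ordinary bonds, what their bond orders are, and where the energy stands relative to the starting complex. The computed path closes as follows: at 100% of the stretch of the path in which the bonds change the electronic energy at B3LYP-D3(BJ)/def2-SVP in the gas phase is 8.4 kcal/mol below the complex of the two partners, with N7-C5 at 1.59 Å (bond order 0.88), N8-C4 at 1.49 Å (0.98).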